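In `N#CC[N:1]=[N+:7]=[N-:2].CS[C:9]#[CH:3]>>CS[c:9]1[n:1](CC#N)[n:7][n:2][cH:3]1`, two bonds have to be made, N1-C9 and N2-C3. As drawn, from left to right, this step is a 1,3-dipolar cycloaddition of an azide to an alkyne. No bond has to be broken. The azide is a chain of three nitrogens, N1, N7 and N2, with a formal positive charge on the central N7 and a formal negative charge on the terminal N2. N1 bears a cyanomethyl group, a methylene carbon that carries a cyano group. The alkyne is terminal: C3 bears a hydrogen, and C9 bears a methylthio group, whose sulfur links it to a methyl group. The product is a neutral triazole, a five-membered ring running through N1, N7, N2, C3 and C9. N1-N7 and N7-N2, each drawn double in the azide, and C9-C3, drawn triple in the alkyne, are ring bonds in the product. The new N1-C9 bond places the cyanomethyl group and the methylthio group on adjacent ring atoms, and the new N2-C3 bond joins the terminal nitrogen to the carbon bearing hydrogen. As its zero a barrier has the separated molecules; a solvent model enters by single points alone, on the geometries optimised in the gas phase; all barriers rest on electronic energies from B3LYP-D3(BJ)/def2-SVP. This step's barrier stands at 13.8 kcal/mol in a conductor-like polarizable continuum model of acetonitrile and at 12.5 kcal/mol in the SMD (solvation model based on density) continuum model of acetonitrile: a change of -1.3 kcal/mol. Among the steps counted for the class, 465 in all, this change of model moves the barrier by -1.1 kcal/mol in the median; -1.3 kcal/mol to -0.8 kcal/mol covers eight of ten steps; this step is one of the counted; it lies at the lower edge of that span. Turning to a further step of this class, take 1.1 kcal/mol off its barrier in the conductor-like model of acetonitrile to estimate the one in the SMD model of acetonitrile; that estimate has a margin of 0.3 kcal/mol (so far does the span reach from its median); such a margin leaves each model's own error aside. Worked through for this step, 13.8 kcal/mol less 1.1 kcal/mol equals 12.7 kcal/mol, and the calculation in the SMD model of acetonitrile has 12.5 kcal/mol, and that leaves 0.2 kcal/mol, inside the margin; the barrier in the conductor-like model of acetonitrile, left as it is, lies 1.3 kcal/mol from the value computed in the SMD model of acetonitrile.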